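Take the groups at the reacting atoms in `C[C:9]1=[N+:6]([O-:2])CCC1.FC(F)(F)[N:1]=[CH2:4]>>C[C@@:9]12CCC[N:6]1[O:2][N:1](C(F)(F)F)[CH2:4]2`: you find a methyl group and a ring methylene on C9, a ring methylene and O2 on N6, and a trifluoromethyl group on N1. As drawn, from left to right, this step is a 1,3-dipolar cycloaddition of a nitrone to an imine. This way round is one of two ways in which these two partners could add; calculation alone does not settle which way such partners take in an experiment. What is the molecule on the left? It is the nitrone `C[C:9]1=[N+:6]([O-:2])CCC1`, a five-membered ring in which C9 and N6 are joined by a double bond; N6 carries a positive formal charge and O2 a negative one. And its partner? That is the imine `[CH2:4]=[N:1]C(F)(F)F`, where C4 is a bare methylene end, double-bonded to N1. On the right you have `C[C@@:9]12CCC[N:6]1[O:2][N:1](C(F)(F)F)[CH2:4]2`, a single neutral molecule with two five-membered rings that share the C9-N6 bond. Which bonds are new on this side? C9-C4 forms, and O2-N1 forms. Which bonds are gone? The drawing shows no link cut outright: C9-N6 drops to a single bond, and C4-N1 drops to a single bond. Now look at the atoms in the product. C9 bears four groups, namely its methyl group, its ring methylene, N6 and C4, and the drawing gives it a defined configuration. N1 bears the trifluoromethyl group, O2 and C4.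

Reaction energies are differences between the separate, relaxed molecules of the two sides; the comparison is of electronic energies in the gas phase; the two levels differ in how the energy is computed, not in the structures: the geometries are those of B3LYP-D3(BJ)/def2-SVP. The reaction energy of this step is 5.6 kcal/mol at B3LYP-D3(BJ)/def2-SVP, 2.9 kcal/mol at ωB97M-V/def2-TZVP; that is a shift of -2.7 kcal/mol. In this class, with 73 steps counted, the shift has its median at -2.9 kcal/mol; -5.4 kcal/mol to -1.5 kcal/mol holds eight of ten; this step, not one of those counted, lies inside that span. As to a further step of the class, its reaction energy at B3LYP-D3(BJ)/def2-SVP less 2.9 kcal/mol stands for the one at ωB97M-V/def2-TZVP, give or take 2.5 kcal/mol, that span's farthest reach from its median; it is the shift's spread that the margin measures: how near either level comes to the true value is another matter. Worked on this step, 5.6 kcal/mol less 2.9 kcal/mol makes 2.7 kcal/mol; the value computed at ωB97M-V/def2-TZVP is 2.9 kcal/mol, a gap of 0.2 kcal/mol, inside the margin.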